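`CC/[CH:7]=[N+:8](/C)[O-:1].CCC[CH:5]=[CH2:3]`

Note to self on what "the barrier" means for this one. Start with the drawing. C7 carries an ethyl group and one hydrogen and is double-bonded to N8. N8 carries a methyl group and O1, with a formal plus on N8 and a formal minus on O1. On the other partner, C5 carries a propyl group and C3 is a bare methylene end. The whole step as drawn is `CC/[CH:7]=[N+:8](/C)[O-:1].CCC[CH:5]=[CH2:3]>>CCC[C@@H:5]1[C@@H:7](CC)[N:8](C)[O:1][CH2:3]1`.

As drawn, from left to right, this step is a 1,3-dipolar cycloaddition of a nitrone to an alkene.

C7-C5 and O1-C3 are the two new bonds, and they close a five-membered ring holding N8. C5-C3 and C7-N8 each drop to a single bond.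

The forecaster reasoned that neither partner carried an activating group, and it judged the barrier on that footing. It reasoned that two pi bonds would give way to two sigma bonds, and it expected a clearly exothermic step. It mistook the ethyl and propyl groups in the product for a cis pair, though they are drawn trans, and so thought they would take a little of that back.

Energies are given in electronic energy at ωB97M-V/def2-TZVP//B3LYP-D3(BJ)/def2-SVP in the gas phase and a barrier is counted from the separated molecules, unless something else is named.

The bare electronic energy comes first, with a barrier that comes to 16.5 kcal/mol in electronic energy above the separated molecules at ωB97M-V/def2-TZVP//B3LYP-D3(BJ)/def2-SVP in the gas phase. The blind forecast of 15.5 kcal/mol for the barrier in electronic energy above the separated molecules at ωB97M-V/def2-TZVP//B3LYP-D3(BJ)/def2-SVP in the gas phase lies 1.0 kcal/mol under the calculated value and counts as a hit.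

Now up the ladder of energy kinds. Zero-point energy comes next, with a barrier that comes to 17.9 kcal/mol in electronic energy with zero-point energy above the separated molecules at ωB97M-V/def2-TZVP//B3LYP-D3(BJ)/def2-SVP in the gas phase.

The enthalpy of activation is the heat content of the saddle point minus that of the starting molecules, with zero-point energy and thermal motion included. Enthalpy gives a barrier that comes to 17.2 kcal/mol in enthalpy above the separated molecules at ωB97M-V/def2-TZVP//B3LYP-D3(BJ)/def2-SVP in the gas phase.

Harmonic free energy brings a barrier that comes to 31.0 kcal/mol in free energy (harmonic, 1 atm) above the separated molecules at ωB97M-V/def2-TZVP//B3LYP-D3(BJ)/def2-SVP in the gas phase. Grimme's treatment of the low modes brings a barrier that comes to 31.6 kcal/mol in free energy (low modes after Grimme, 1 atm) above the separated molecules at ωB97M-V/def2-TZVP//B3LYP-D3(BJ)/def2-SVP in the gas phase. On the molar standard state the harmonic treatment stands at a barrier that comes to 29.1 kcal/mol in free energy (harmonic, 1 M) above the separated molecules at ωB97M-V/def2-TZVP//B3LYP-D3(BJ)/def2-SVP in the gas phase. The low-mode treatment on that same standard state stands at a barrier that comes to 29.7 kcal/mol in free energy (low modes after Grimme, 1 M) above the separated molecules at ωB97M-V/def2-TZVP//B3LYP-D3(BJ)/def2-SVP in the gas phase.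

All of these count from the separated molecules. The other zero is the complex of the two partners, the minimum at the reactant end of the path. Counted from there, the calculation has a barrier that comes to 20.0 kcal/mol in electronic energy above the complex of the two partners at ωB97M-V/def2-TZVP//B3LYP-D3(BJ)/def2-SVP in the gas phase. From that same complex, the low-mode treatment on the molar standard state has a barrier that comes to 23.0 kcal/mol in free energy (low modes after Grimme, 1 M) above the complex of the two partners at ωB97M-V/def2-TZVP//B3LYP-D3(BJ)/def2-SVP in the gas phase.

Last, where the step leads. The path ends on a reaction energy of -26.5 kcal/mol in electronic energy between the minima at the two ends of the path at ωB97M-V/def2-TZVP//B3LYP-D3(BJ)/def2-SVP in the gas phase. A second figure is a reaction energy of -21.6 kcal/mol in electronic energy between the minima at the two ends of the path at B3LYP-D3(BJ)/def2-SVP in the gas phase. A third is a reaction energy of -31.4 kcal/mol in electronic energy between the separate, relaxed molecules of the two sides at ωB97M-V/def2-TZVP//B3LYP-D3(BJ)/def2-SVP in the gas phase. The blind forecast of -27.0 kcal/mol for the reaction energy in electronic energy between the separate, relaxed molecules of the two sides at ωB97M-V/def2-TZVP//B3LYP-D3(BJ)/def2-SVP in the gas phase lies 4.4 kcal/mol over the calculated value.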